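`Cc1ccc([S@H+:3][SiH2-:2])cc1`

The bonds at issue are Si2-H3 and S3-H3, in the reaction drawn as `Cc1ccc([S@H+:3][SiH2-:2])cc1>>Cc1ccc([S:3][SiH3:2])cc1`. Si2-H3 forms and S3-H3 breaks. As drawn, from left to right, this step is a shift of a hydrogen from sulfur to silicon in the Lewis adduct of a silylene with a single thiol molecule, the second half of the insertion into the S-H bond, computed in the gas phase. On the left, S3 carries the para-methylphenyl ring, Si2 and H3, and it bears a formal positive charge; Si2 carries two further hydrogens and a formal negative charge. On the right, both formal charges are gone, S3 carries only the ring and Si2, and Si2 holds three hydrogens. S3 and Si2 are bonded at both ends, so H3 moves between two neighbouring atoms. Nothing is drawn as changing at the ring or at its methyl group.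

That leaves several questions open. What does the moving hydrogen's position look like at the saddle point? How far has each of the two bonds come there? Where do the formal charges of the left-hand structure stand at that point? How high is the climb, and where does the step end?

The path opens with S3-H3 measuring 1.36 Å at the reactant end of the path. The saddle point, characterised by a single imaginary frequency of 782i cm-1, has lengths of 1.66 Å for Si2-H3 and 1.62 Å for S3-H3 at the transition state. The path closes with Si2-H3 measuring 1.49 Å at the product end of the path.

Charges are IAO charges and bond orders are Wiberg bond orders in the IAO basis, at B3LYP-D3(BJ)/def2-SVP. Which of the two bonds has come further? In the calculation, Si2-H3 has covered 57% of the way to its product bond order at the transition state, and S3-H3 has covered 56% of the way to its product bond order. Si2-H3 and S3-H3 are about equally far along at the transition state, with a synchronicity of 1.00 at the transition state. This is a central transition state, and the path has a single stage.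

What of the bond between the two atoms that share H3? The calculation has Si2-S3 with a bond order of 0.72 at the transition state.

Now the charges on the two heavy atoms. The silicon end shows -0.06 e on Si2 at the reactant end of the path and 0.19 e on Si2 at the transition state. The sulfur end shows 0.23 e on S3 at the reactant end of the path and 0.00 e on S3 at the transition state.

There remain the energies. The level is ωB97M-V/def2-TZVP//B3LYP-D3(BJ)/def2-SVP in the gas phase, the energies are given in electronic energy and a barrier is counted from the minimum at the reactant end of the path, unless something else is named. The calculation gives a 17.3 kcal/mol barrier at ωB97M-V/def2-TZVP//B3LYP-D3(BJ)/def2-SVP in the gas phase, in electronic energy, above the minimum at the reactant end of the path. The step closes with a reaction energy of -47.6 kcal/mol at ωB97M-V/def2-TZVP//B3LYP-D3(BJ)/def2-SVP in the gas phase, in electronic energy, between the minima at the two ends of the path.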